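The forecaster saw the structures of the reactants and the product, the bonds that change, the level and the medium. Every number of the calculation stayed hidden from it. The reaction as drawn is `FC(F)[C:4]#[N+:7][S-:6].CC[C:2](C=O)=[CH2:5]>>CC[C@:2]1(C=O)[C:4](C(F)F)=[N:7][S:6][CH2:5]1`. As drawn, from left to right, this step is a 1,3-dipolar cycloaddition of a nitrile sulfide to an alkene. Partner A is `FC(F)[C:4]#[N+:7][S-:6]`, which bears C4, S6 and N7, and partner B is `[CH2:5]=[C:2](C=O)CC`, which bears C2 and C5.

In partner A, C4 carries a difluoromethyl group and N7 stands between C4 and S6. In partner B, C2 bears an ethyl group and a formyl group, and C5 is a terminal methylene carbon. The two bonds that form are C4-C2 and S6-C5. The product is drawn with a five-membered ring. In that ring, C4-N7 is drawn as a double bond and C2-C5 as a single bond.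

The forecaster reasoned that conjugation with the aldehyde group would leave the alkene electron-poor. The filled orbital of the dipole should reach from S6 into the empty orbital of the alkene at C5. The forecaster expected the C4-C2 distance to stay long because of the ethyl and formyl groups on C2 and a weaker orbital match there. S6-C5 was thought to stay long too, given a large third-row atom with a naturally long bond to carbon. The forecaster reasoned that a reactive, high-energy dipole would keep the electronic barrier low. It reasoned that joining two molecules would add a free-energy cost through lost translational and rotational freedom. The forecaster guessed a figure for that barrier and a length for each forming bond. The forecaster concluded that long forming bonds and little pyramidalization at the carbons would mark an early transition state.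

The calculation locates a saddle point with the formyl group s-trans to the C2-C5 double bond and with a single imaginary frequency of 316i cm-1, and along the path the bonds change in one stage. On the carbon side this structure has C4-C2 at 2.33 Å at the transition state. The forecast of 2.35 Å for C4-C2 was 0.02 Å too long, which counts as a hit. On the sulfur side the saddle point has S6-C5 at 2.59 Å, and the forecast of 2.45 Å for S6-C5 was 0.14 Å too short, which counts as a hit. The ring then has C4-C2 at 1.55 Å at the product end of the path and S6-C5 at 1.85 Å.

How far have the bonds come at the saddle point? By bond order is meant the Wiberg bond order in the IAO basis, by charge the IAO charge, at B3LYP-D3(BJ)/def2-SVP. The bond order of S6-C5 at the transition state, 0.33, is larger than that of C4-C2, 0.23. Among the bonds already present in the reactants, the same structure shows a C4-N7 bond order of 2.18 at the transition state and a C2-C5 bond order of 1.52. On the scale from reactant to product, C4-C2 stands at 24% of its change in bond order, and S6-C5 stands at 33% of its change in bond order. On average the two forming bonds stand at 29% of their change in bond order, with a synchronicity of 0.84 at the transition state. The blind forecast that the transition state would be early holds: the saddle point is early.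

The motion across the saddle point divides between the two contacts: C4-C2 makes up 65% of the stretching of the two forming bonds in the imaginary mode, and S6-C5 makes up 35% of the stretching of the two forming bonds in the imaginary mode. Charge crosses between the partners as well. Partner A has given up 0.08 e of charge at the transition state, and partner B has taken up 0.08 e of charge at the transition state. The reacting sulfur shows -0.05 e on S6 at the reactant end of the path and 0.12 e on S6 at the transition state. Its partner atom in the new bond shows -0.24 e on C5 at the reactant end of the path and -0.27 e on C5 at the transition state.

The energies come next. Energies are given in free energy (harmonic, 1 M) at ωB97X-D/def2-TZVP//B3LYP-D3(BJ)/def2-SVP in the gas phase, unless something else is named, and a barrier is counted from the separated molecules. The step as drawn has a reaction energy in free energy (harmonic, 1 M) between the separate, relaxed molecules of the two sides at ωB97X-D/def2-TZVP//B3LYP-D3(BJ)/def2-SVP in the gas phase that comes to -35.0 kcal/mol. How high is the climb to the saddle point? On the geometries optimised at B3LYP-D3(BJ)/def2-SVP, the saddle point's and those of the minima on both sides, the barrier in free energy (harmonic, 1 M) above the separated molecules in the gas phase comes to 11.3 kcal/mol at B3LYP-D3(BJ)/def2-SVP, 15.1 kcal/mol at B3LYP-D3(BJ)/def2-TZVP, 14.8 kcal/mol at M06-2X/6-31G(d), 17.6 kcal/mol at M06-2X/def2-TZVP and 18.8 kcal/mol at ωB97X-D/def2-TZVP. The blind forecast of 18.0 kcal/mol for the barrier in free energy (harmonic, 1 M) above the separated molecules at ωB97X-D/def2-TZVP//B3LYP-D3(BJ)/def2-SVP in the gas phase was 0.8 kcal/mol too low, which counts as a hit.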